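Two bonds of the five-membered ring in `CC(=O)N(C)[C:9]1=[CH:10][C:1](=[O:2])[C:7](=[O:8])[O:6]1` have to break: O6-C7 and C7-C1. No new bond forms between atoms that were apart. C7 leaves with O8 as carbon monoxide, `[C-]#[O+]`, with C7-O8 rising to a triple bond, and the remaining open chain is `CC(=O)N(C)C(=O)C=C=O`.

What becomes of the atoms that stay? O6 remains on C9, and O6-C9 rises to a double bond. C10-C9 drops to a single bond. C1-C10 rises to a double bond. As drawn, C1 ends up joined to C10 and O2 by double bonds. The nitrogen with its methyl and acetyl groups stays on C9.

Where does the geometry of this step come from? The saddle point and the minima on both sides were optimised at B3LYP-D3(BJ)/def2-SVP, and every other level is a single point on those geometries. That leaves two open questions. How far does the barrier differ from level to level, and how high is it at each one?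

Throughout, energies are given in electronic energy at B3LYP-D3(BJ)/def2-SVP in the gas phase, unless something else is named, and a barrier is counted from the reactant at its lowest located minimum.

The first group of levels differs from the geometry's own in basis set, in dispersion term or in both. In electronic energy in the gas phase, the change from B3LYP-D3(BJ)/def2-SVP to B3LYP/6-31G(d)//B3LYP-D3(BJ)/def2-SVP moves the barrier, counted from the reactant at its lowest located minimum, by 1.0 kcal/mol, which counts as about the same. For the dispersion term on its own, at B3LYP-D3(BJ)/def2-SVP, in electronic energy, the D3(BJ) dispersion term moves the barrier, counted from the reactant at its lowest located minimum, by 0.2 kcal/mol, which counts as about the same. For the basis set on its own, in electronic energy in the gas phase, the change from B3LYP-D3(BJ)/def2-SVP to B3LYP-D3(BJ)/def2-TZVP//B3LYP-D3(BJ)/def2-SVP lowers the barrier, counted from the reactant at its lowest located minimum, by 3.0 kcal/mol.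

The remaining two levels carry a density functional of another name, and the second of them another basis set as well. Next in line, in electronic energy in the gas phase, the change from B3LYP-D3(BJ)/def2-SVP to PBE0-D3(BJ)/def2-SVP//B3LYP-D3(BJ)/def2-SVP raises the barrier, counted from the reactant at its lowest located minimum, by 6.1 kcal/mol. For the final name, in electronic energy in the gas phase, the change from B3LYP-D3(BJ)/def2-SVP to ωB97X-D/6-311+G(d,p)//B3LYP-D3(BJ)/def2-SVP moves the barrier, counted from the reactant at its lowest located minimum, by 0.7 kcal/mol, which counts as about the same.

How high, then, is the barrier to losing O6-C7 and C7-C1 at each level? With the saddle point and the minima on both sides kept as optimised at B3LYP-D3(BJ)/def2-SVP, the barrier in electronic energy above the reactant at its lowest located minimum in the gas phase comes to 23.6 kcal/mol at B3LYP-D3(BJ)/def2-SVP, 22.6 kcal/mol at B3LYP/6-31G(d), 23.8 kcal/mol at B3LYP/def2-SVP, 20.6 kcal/mol at B3LYP-D3(BJ)/def2-TZVP, 29.7 kcal/mol at PBE0-D3(BJ)/def2-SVP and 24.3 kcal/mol at ωB97X-D/6-311+G(d,p).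

One question is left: what separates the ring on one side from the open chain and carbon monoxide on the other? The calculation has a reaction energy in electronic energy between the separate, relaxed molecules of the two sides at B3LYP-D3(BJ)/def2-SVP in the gas phase that comes to 15.4 kcal/mol. Beside it stand a reaction energy in electronic energy between the separate, relaxed molecules of the two sides at B3LYP/6-31G(d)//B3LYP-D3(BJ)/def2-SVP in the gas phase that comes to 12.1 kcal/mol and a reaction energy in electronic energy between the separate, relaxed molecules of the two sides at B3LYP/def2-SVP//B3LYP-D3(BJ)/def2-SVP in the gas phase that comes to 12.3 kcal/mol. Then come a reaction energy in electronic energy between the separate, relaxed molecules of the two sides at B3LYP-D3(BJ)/def2-TZVP//B3LYP-D3(BJ)/def2-SVP in the gas phase that comes to 9.3 kcal/mol and a reaction energy in electronic energy between the separate, relaxed molecules of the two sides at PBE0-D3(BJ)/def2-SVP//B3LYP-D3(BJ)/def2-SVP in the gas phase that comes to 23.1 kcal/mol. The series ends on a reaction energy in electronic energy between the separate, relaxed molecules of the two sides at ωB97X-D/6-311+G(d,p)//B3LYP-D3(BJ)/def2-SVP in the gas phase that comes to 9.3 kcal/mol.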